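What does the transition state of this step look like, and how high does it stand?

A careful answer begins with what the drawing can and cannot tell us. The reaction as drawn is `Clc1ccc(N[C@H](C[CH:1]=[CH2:5])c2ccco2)cc1Cl.Fc1ccc([C:3]#[N+:7][O-:2])cc1>>Fc1ccc([C:3]2=[N:7][O:2][C@H:1](C[C@@H](Nc3ccc(Cl)c(Cl)c3)c3ccco3)[CH2:5]2)cc1`. The drawing shows a cycloaddition of a nitrile oxide to a terminal alkene.

What must change? C5-C3 and C1-O2 have to form. In the substrate, C5 and C1 are joined by a double bond, and in the product C5-C1 becomes a single bond. In the fluorophenyl nitrile oxide, C3 is triply bonded to N7, N7 carries a positive formal charge and O2 a negative one. In the product, C3 and N7 are drawn with a double bond, and neither N7 nor O2 bears a formal charge. The product holds a five-membered ring.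

What sits beside the reacting atoms? C5 is a terminal methylene carbon, bearing only hydrogens besides its link to C1. C1 bears one hydrogen and a methylene link to the carbon that holds the furan ring and the dichlorophenyl amino group. C3 bears the fluorophenyl ring.

That is all the drawing settles. How far apart do C5 and C3 stand at the saddle point, and C1 and O2? How much bonding remains there in C5-C1, C3-N7 and N7-O2? Which partner gives up charge? The origin of both geometries and energies is a neural network potential named OrbMol v2. The potential was trained to match ωB97M-V with def2-TZVPD. Energies and geometries both include a correction from a small network trained on related steps at the potential's target DFT level.

Take the distances. The optimised structure has lengths of 2.16 Å for C5-C3 and 2.30 Å for C1-O2 at the saddle point. One of these is a carbon-carbon contact and the other a carbon-oxygen contact, and a sceptic wants a yardstick for each. What do the same atom pairs measure in the new ring? The calculation gives C5-C3 measuring 1.50 Å at the product end and C1-O2 at 1.45 Å at the product end.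

A distance is only one measure, and the bonding needs its own. Here charges and Wiberg bond orders are those of GFN2-xTB. The forming bonds come out with a C5-C3 bond order of 0.26 at the transition state and a C1-O2 bond order of 0.18. The bonds inherited from the reactants stand at a C5-C1 bond order of 1.69, a C3-N7 bond order of 2.07 and an N7-O2 bond order of 1.38.

Now the question of charge between the partners. In the computed structure, the substrate has given up electron density at the saddle point, and the fluorophenyl nitrile oxide has taken up electron density at the transition state.

Only the height remains, and a height means nothing until its terms are stated. The terms are these: gas-phase electronic energy is meant, counted from the two partners' complex. The calculation finds an activation barrier of 16.3 kcal/mol. The barrier starts from a single conformer and arrangement of the partners, and a lower one may exist.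

And where does the step finish? Last comes a reaction energy of -46.5 kcal/mol from one end of the path to the other.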